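The bonds to be made and broken carry their atom labels in `C=N[C:8](=O)[CH2:4][CH2:1][CH2:7]N>>[CH2:4]=[CH2:1].C=N[C:8](=O)[CH2:7]N`. Its class: steps of two public data sets, computed anew, in which bonds between the same elements form, break and change their order in the same pattern. One bond has to be made, C7-C8, and two have to be broken, C4-C8 and C7-C1, while C4-C1 rises to a double bond. The starting molecule is an open chain with no ring in it. At one end stands a methylene group, double bonded to a nitrogen. That nitrogen is singly bonded to the carbonyl carbon C8, which also carries a double-bonded oxygen and a run of three methylene carbons: C4, then C1, then C7. C7 closes the chain and bears an amino group. C4, C1 and C7 each carry two hydrogens, and none of these hydrogens changes its carbon in the step as drawn. The reacting atoms are the four carbons C8, C4, C1 and C7. C4 and C1 stand next to each other in the middle of that stretch, while C8 and C7 stand at its two ends and share no bond in the reactant. The carbonyl oxygen, the carbon-nitrogen double bond and the amino group all stay as drawn. At the saddle point the reacting atoms form a ring of four atoms. The step splits one molecule into two. New on the product side is ethene, made of C4 and C1 joined by their double bond, and a shortened chain in which C8 bears C7 in place of C4, and C7 keeps its amino group. Barriers from the minimum at the reactant end of the path, in electronic energy, in the gas phase, on geometries optimised at B3LYP-D3(BJ)/def2-SVP. The barrier of this step: 95.6 kcal/mol at M06-2X/def2-TZVP; 96.8 kcal/mol at ωB97M-V/def2-TZVP; the move, +1.2 kcal/mol. Eight of ten of the 413 steps of its class computed alike show a move between -0.9 kcal/mol and +1.7 kcal/mol, with a median of +0.6 kcal/mol: this step lies inside that span. Add the class's median to a barrier at M06-2X/def2-TZVP: in eight of ten or more of these steps the sum lay within 1.5 kcal/mol of the barrier at ωB97M-V/def2-TZVP; on a next step of the class allow for as much. This step's own sum, 96.2 kcal/mol, misses its barrier at ωB97M-V/def2-TZVP by 0.6 kcal/mol: within the allowance; without the median added the miss is 1.2 kcal/mol; this step is one of the 413 steps counted.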